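`O=c1o[cH:5][cH:6][cH:4][c:9]1C(F)(F)F.CS[C:8]#[CH:2]`

Which bonds have to be made and broken, with C9-C8 and C5-C2 as the new ones, in `O=c1o[cH:5][cH:6][cH:4][c:9]1C(F)(F)F.CS[C:8]#[CH:2]>>CS[C:8]1=[CH:2][C@H:5]2OC(=O)[C@:9]1(C(F)(F)F)[CH:4]=[CH:6]2`, and what barrier does this step carry? As drawn, from left to right, this step is a Diels-Alder reaction of a 2-pyrone with an alkyne. The pyrone is a six-membered ring of five carbons and one oxygen: the unlabelled carbonyl carbon, the ring oxygen, then C5, C6, C4 and C9 in turn, with C9 joined back to the carbonyl carbon. C5, C6 and C4 each carry one hydrogen. C9 carries the trifluoromethyl group and no hydrogen. C5 is the ring carbon bonded to the ring oxygen, and C9 is the ring carbon bonded to the carbonyl carbon; these two atoms stand at the two ends of the chain of C5, C6, C4 and C9. The alkyne has two different ends on its triple bond C8-C2: C8 bears the methylthio group, attached through sulfur, and C2 bears one hydrogen. Two bonds form between the molecules. C9-C8 joins the pyrone carbon bearing the trifluoromethyl group to the alkyne carbon bearing sulfur, and C5-C2 joins the pyrone carbon bearing oxygen to the alkyne carbon bearing hydrogen. No bond breaks outright. C8-C2 drops to a double bond, C9-C4 drops to a single bond, C6-C5 drops to a single bond, and C4-C6 rises to a double bond. New in the product is a six-membered carbon ring of C9, C8, C2, C5, C6 and C4, bridged between C5 and C9 by the ring oxygen and the carbonyl carbon. C9 now bears four carbons, one of them in the trifluoromethyl group, and C5 bears the ring oxygen, one hydrogen, C2 and C6. Barriers from the separated molecules, in electronic energy, in the gas phase, on geometries optimised at B3LYP-D3(BJ)/def2-SVP. This step's barrier is 14.7 kcal/mol at B3LYP-D3(BJ)/def2-SVP and 18.7 kcal/mol at B3LYP-D3(BJ)/def2-TZVP: it moves by +4.0 kcal/mol. The 163 steps of its class computed alike show +3.7 kcal/mol in the median for that change, eight of ten between +2.9 kcal/mol and +4.6 kcal/mol: this step lies inside that span. What to allow for on a next step of this class computed alike: 0.9 kcal/mol around the barrier at B3LYP-D3(BJ)/def2-SVP with the class's median added, as in eight of ten or more of these steps. For this step too the sum came within the allowance: 18.4 kcal/mol, 0.3 kcal/mol from its barrier at B3LYP-D3(BJ)/def2-TZVP; without the median added the miss is 4.0 kcal/mol; this step is itself among the 163 steps counted.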